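The forecaster could see the two drawn structures, the list of bonds that change, and the name of the method and the medium; it could see no energy, no distance and no bond order. The reactant `O=[C:1]1NC[C@@H:4]1[OH:3]` is a ring of four atoms in which the carbonyl carbon C1 is joined to C4, and C4 carries the hydroxyl oxygen O3 and the hydrogen H4. In the product `O=[CH:1]NC[C-:4]=[OH+:3]` the ring is open. The bond C4-C1 breaks, the bond C4-H4 breaks, and a new bond C1-H4 forms, so that C1 ends as a formyl carbon. C4 keeps only O3 and the methylene group of the chain. The three reacting atoms C1, C4 and H4 make up a ring of three atoms at the transition state.

The forecaster reasoned that taking a hydrogen and a carbon away from one and the same atom should be costly. It thought that the lone pair of the hydroxyl oxygen would steady the carbon left behind, and that the opening of the small ring would give a further discount. Even so, the step was expected to cost much energy, and the forecaster concluded that the transition state should therefore lie close to the product side. The bond between C4 and C1 was expected to be stretched well beyond a normal single bond there. The hydrogen was expected to bridge the two carbons while still standing fairly close to C4. The forecaster argued that the tight arrangement of three centres would place the barrier well above the reaction energy.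

For the geometry of the saddle point the calculation gives C1-H4 at 1.19 Å and C4-H4 at 1.76 Å and C4-C1 at 1.83 Å at the transition state. These values can be set against a C4-H4 distance of 1.11 Å at the reactant end of the path and a C4-C1 distance of 1.55 Å. How far each bond has changed can also be followed in bond orders, and here the charges are IAO charges and the bond orders are of Wiberg's kind, in the IAO basis, at B3LYP-D3(BJ)/def2-SVP. C4-H4 stands at 78% of its change in bond order at the transition state, and C1-H4 stands at 77% of its change in bond order. For the ring bond, C4-C1 stands at 39% of its change in bond order. Over all of them, on average the three forming and breaking bonds stand at 65% of their change in bond order. The calculation also finds that the path has a single stage.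

The question of the energy comes next, and it needs a convention: unless something else is named, an energy here is an electronic energy at M06-2X/def2-TZVP on geometries from B3LYP-D3(BJ)/def2-SVP in the gas phase, and a barrier is counted from the minimum at the reactant end of the path. The calculation gives a barrier of 81.8 kcal/mol in electronic energy above the minimum at the reactant end of the path at M06-2X/def2-TZVP//B3LYP-D3(BJ)/def2-SVP in the gas phase. The product end of the path is reached with a reaction energy of 43.2 kcal/mol in electronic energy between the minima at the two ends of the path at M06-2X/def2-TZVP//B3LYP-D3(BJ)/def2-SVP in the gas phase. A check with other functionals is available: on this one geometry the barrier in electronic energy above the minimum at the reactant end of the path in the gas phase comes to 79.4 kcal/mol at B3LYP-D3(BJ)/def2-SVP, 80.8 kcal/mol at ωB97M-V/def2-TZVP and 81.8 kcal/mol at M06-2X/def2-TZVP.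

The guesses can now be taken one at a time. On the place of the saddle point along the path, the blind forecast that the transition state would be late holds: this is a late transition state. On the bond from C4 to the migrating hydrogen, the blind forecast of 1.35 Å for C4-H4 at the transition state came out 0.41 Å too short. On the ring bond, the forecast of 2.05 Å for C4-C1 came out 0.22 Å too long. On the height of the climb, the blind forecast of 68.0 kcal/mol for the barrier in electronic energy above the minimum at the reactant end of the path at M06-2X/def2-TZVP//B3LYP-D3(BJ)/def2-SVP in the gas phase came out 13.8 kcal/mol too low.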